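`C=[C:9]([C:1](N)=O)[NH:7][NH2:8]`

The vinyl carbon C9 of the reactant carries three groups as drawn, a methylene end joined by a double bond, a primary amide attached through its carbonyl carbon C1, and a hydrazine chain attached through N7: `C=[C:9]([C:1](N)=O)[NH:7][NH2:8]>>N[CH:1]=O.[H]/[N:8]=[NH+:7]\[C-:9]=C`. A carbon-hydrogen bond forms, a carbon-carbon bond breaks, a hydrogen-nitrogen bond breaks and a nitrogen-nitrogen single bond becomes a double bond: this step and the other members of its class, steps that start from one molecule, taken from a public data set and computed anew, share this pattern of bonds. The class takes in which changing bonds share an atom and leaves out all else in a structure; in size the members go up to 10 non-hydrogen atoms. The reactant is one open-chain molecule, an acrylamide with the hydrazine chain on its alpha carbon. N7 bears one hydrogen and is bonded to C9 and N8. N8 is the terminal nitrogen and bears two hydrogens, one of them H8. C1 bears the carbonyl oxygen and the amino group, and its one bond to carbon is C1-C9. In the drawn reactant, H8 and C1 are not bonded: the chain H8, N8, N7, C9, C1 links them through four bonds. C1-C9 breaks, and the amide carbon is parted from the vinyl skeleton. N8-H8 breaks and C1-H8 forms: H8 changes partner from the terminal nitrogen to the carbonyl carbon. N7-N8 rises to a double bond. Two molecules result. One is formamide, `N[CH:1]=O`, in which C1 bears the former H8 in place of C9. The other is `[H]/[N:8]=[NH+:7]\[C-:9]=C`: N8 bears one hydrogen, N7 carries a formal positive charge, and C9 carries a formal negative charge and has two neighbours, N7 and the methylene carbon. One level throughout, B3LYP-D3(BJ)/def2-SVP, geometries and harmonic frequencies included; 298.15 K, an ideal gas at 1 atm; in this class one molecule passes through the saddle point; each barrier is taken from the minimum at the reactant end of the path. To reach a free energy of activation the electronic barrier is corrected for zero-point energy, for thermal enthalpy and, through minus the temperature times its change, for entropy. This step has an electronic barrier of 79.6 kcal/mol; in free energy it stands at 73.3 kcal/mol: a correction of -6.3 kcal/mol. -1.6 kcal/mol is the entropy term by itself: translation and nearly all rotation of the single molecule carry through to the saddle point unchanged. Four in five of 51 counted steps of the class show a correction from -6.5 kcal/mol to -4.6 kcal/mol, median -5.5 kcal/mol; this step's correction lies inside that range. A margin of 1.0 kcal/mol around the electronic barrier less 5.5 kcal/mol took in at least four in five of these steps: keep it for a further step. For this step the median correction gives 74.1 kcal/mol, the computed barrier 73.3 kcal/mol: a gap of 0.8 kcal/mol, inside the margin.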